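`N1[C@@H]([C:1]#[C:3][CH3:5])[CH2:9]1`

Four bonds are at stake as drawn. H5-H9 forms and C1-C9 forms, while C9-H9 breaks and C5-H5 breaks. The whole step is `N1[C@@H]([C:1]#[C:3][CH3:5])[CH2:9]1>>N1[C@H]2[C:1](=[C:3]=[CH2:5])[C@@H:9]12.[H][H]`.

Where do these atoms sit in the reactant? In `N1[C@@H]([C:1]#[C:3][CH3:5])[CH2:9]1` a three-membered ring of one nitrogen and two carbons carries a propynyl chain. C9 is the ring methylene carbon and holds H9. C1 is the alkyne carbon attached to the other ring carbon, C3 is its triple-bond partner, and C5 is the methyl carbon at the end of the chain, holding H5.

What does the new carbon-carbon bond build? C1 and C9 are both joined to the same ring carbon, so a second three-membered ring closes beside the one already there. The bicyclic product is `C=C=C1[C@H]2N[C@@H]12`. The two hydrogen atoms depart as `[H][H]`.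

What happens along the chain? C3-C1 drops to a double bond and C5-C3 rises to a double bond, so the product carries two cumulated double bonds ending in a methylene group.

How are the reacting atoms arranged at the saddle point? There C1, C3, C5, H5, H9 and C9 form a ring of six atoms.

How high does this saddle point stand? A convention is needed here: energies are given in electronic energy at B3LYP-D3(BJ)/def2-SVP in the gas phase, unless something else is named, and a barrier is counted from the minimum at the reactant end of the path. The calculation gives a barrier of 105.8 kcal/mol in electronic energy above the minimum at the reactant end of the path at B3LYP-D3(BJ)/def2-SVP in the gas phase. For the products it gives a reaction energy of 68.0 kcal/mol in electronic energy between the minima at the two ends of the path at B3LYP-D3(BJ)/def2-SVP in the gas phase.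

How much does the barrier move when another functional and basis set are applied as single points on the optimised structures? Taking one functional, the calculation finds that going from B3LYP-D3(BJ)/def2-SVP to M06-2X/def2-TZVP//B3LYP-D3(BJ)/def2-SVP, in electronic energy in the gas phase, raises the barrier, counted from the minimum at the reactant end of the path, by 6.9 kcal/mol. The result is a barrier of 112.6 kcal/mol in electronic energy above the minimum at the reactant end of the path at M06-2X/def2-TZVP//B3LYP-D3(BJ)/def2-SVP in the gas phase. Beside it stands a reaction energy of 67.2 kcal/mol in electronic energy between the minima at the two ends of the path at M06-2X/def2-TZVP//B3LYP-D3(BJ)/def2-SVP in the gas phase.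

And the remaining functional? Here the calculation finds that going from B3LYP-D3(BJ)/def2-SVP to ωB97M-V/def2-TZVP//B3LYP-D3(BJ)/def2-SVP, in electronic energy in the gas phase, raises the barrier, counted from the minimum at the reactant end of the path, by 7.4 kcal/mol. The climb comes out as a barrier of 113.2 kcal/mol in electronic energy above the minimum at the reactant end of the path at ωB97M-V/def2-TZVP//B3LYP-D3(BJ)/def2-SVP in the gas phase. Across the step the calculation gives a reaction energy of 69.2 kcal/mol in electronic energy between the minima at the two ends of the path at ωB97M-V/def2-TZVP//B3LYP-D3(BJ)/def2-SVP in the gas phase.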